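A: Start from the drawing, `COC(OC)/[CH:1]=[CH:6]/[CH2:9][CH2:7]/[CH:2]=[CH:4]/C`. C1 carries the dimethoxymethyl group, C4 carries a methyl group, and between the two alkenes lie the methylene carbons C9 and C7.

B: And the product, `COC(OC)[C@@H:1]([C@H:4](C)[CH:2]=[CH2:7])[CH:6]=[CH2:9]`?

A: C4-C1 forms and C7-C9 breaks. C2-C7 rises to a double bond, and C9-C6 rises to a double bond. C4-C2 drops to a single bond, and C6-C1 drops to a single bond. The reacting atoms make a ring of six atoms at the transition state, a chair.

B: What would one expect for the height, from the structures alone?

A: The forecaster reasoned that the unsubstituted parent should give the reference value. It thought that the methyl group would stabilise its allylic end only weakly. It thought that the dimethoxymethyl group would do as little. The forecaster concluded that these effects should roughly cancel, so that the barrier would lie close to the parent, perhaps slightly under it.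

B: And the energy of reaction?

A: The forecaster argued that two internal alkenes would be traded for two terminal ones, and that the sigma bonds exchanged should count for nothing. It expected the neighbouring substituted carbons of the product to add a gauche cost. The step should therefore cost some energy.

B: Name the convention, then.

A: For everything that comes now, the level is ωB97M-V/def2-TZVP//B3LYP-D3(BJ)/def2-SVP in the gas phase and the energies are given in electronic energy, unless something else is named; a barrier is counted from the reactant at its lowest located minimum. The saddle point stands at a barrier in electronic energy above the reactant at its lowest located minimum at ωB97M-V/def2-TZVP//B3LYP-D3(BJ)/def2-SVP in the gas phase that comes to 39.9 kcal/mol.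

B: Against the estimate?

A: The blind forecast of 32.0 kcal/mol for the barrier in electronic energy above the reactant at its lowest located minimum at ωB97M-V/def2-TZVP//B3LYP-D3(BJ)/def2-SVP in the gas phase came out 7.9 kcal/mol too low.

B: Is the zero of the count an issue?

A: The path's own end can serve as starting point, and the calculation finds a barrier in electronic energy above the minimum at the reactant end of the path at ωB97M-V/def2-TZVP//B3LYP-D3(BJ)/def2-SVP in the gas phase that comes to 39.9 kcal/mol.

B: Now walk through the kinds of energy.

A: With the vibrations in, going from electronic energy to electronic energy with zero-point energy at B3LYP-D3(BJ)/def2-SVP in the gas phase moves the barrier, counted from the reactant at its lowest located minimum, by 0.8 kcal/mol, which counts as about the same. Going from electronic energy to enthalpy at B3LYP-D3(BJ)/def2-SVP in the gas phase lowers the barrier, counted from the reactant at its lowest located minimum, by 1.4 kcal/mol.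

B: And the free energy of activation?

A: That is the difference in free energy between the saddle point and the starting minimum, the quantity that enters a rate expression. In the harmonic treatment, going from electronic energy to free energy (harmonic, 1 atm) at B3LYP-D3(BJ)/def2-SVP in the gas phase raises the barrier, counted from the reactant at its lowest located minimum, by 1.5 kcal/mol. Treating the low modes otherwise leaves a barrier in free energy (low modes after Grimme, 1 atm) above the reactant at its lowest located minimum at ωB97M-V/def2-TZVP//B3LYP-D3(BJ)/def2-SVP in the gas phase that comes to 40.5 kcal/mol. With the other standard state the computed value is a barrier in free energy (low modes after Grimme, 1 M) above the reactant at its lowest located minimum at ωB97M-V/def2-TZVP//B3LYP-D3(BJ)/def2-SVP in the gas phase that comes to 40.5 kcal/mol.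

B: That leaves the two sides of the equation.

A: Regarding the balance between reactant and product, the blind forecast of 4.0 kcal/mol for the reaction energy in electronic energy between the separate, relaxed molecules of the two sides at ωB97M-V/def2-TZVP//B3LYP-D3(BJ)/def2-SVP in the gas phase came out 1.1 kcal/mol too high, which counts as a hit.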